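How high is the barrier when an aryl ring turns on its axis at an azole? We put the drawings on the board: `Clc1cc(Cl)cc[c:4]1-[c:3]1nn(C(NC2CCCCC2)=O)[n:6][c:1]1-[c:2]1[c:7](Cl)cc(c[cH:8]1)Cl`, case A, and `c1(C#Cc2s[c:10](-[c:9]3[c:14](c(C(NN4CCCCC4)=O)[n:16][n:13]3-[c:12]3[cH:19]cc(c[c:17]3[Cl:18])Cl)CC)[cH:11]c2)ccc(C(F)(F)F)cc1`, case B. In each the step is a biaryl-type turn through the plane. The same dichlorophenyl ring hangs on each axis, and the other end of each axis is an atom of an azole ring. The difference at the moving part lies in that atom: in case A the azole is a triazole and C1 is a carbon, while in case B the azole is a pyrazole and N13 is a nitrogen. The neighbouring ring differs too, a dichlorophenyl on the triazole and a thiophene on the pyrazole. The source of both geometries and energies is a neural network potential, OrbMol v2.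

We walk round case A. C1 sits in the triazole between C3 and N6, and the central ring nitrogen carries a carbonyl whose amide nitrogen leads to a cyclohexane ring. The ring opened by C4 is the twin of the ring opened by C2. Of the four atoms beside the axis of case A, C3 bears an aryl ring, N6 is bare, C7 bears a chlorine and C8 bears a hydrogen. In the flat form of case A C3 lines up with C8, and N6 with C7. What do the ring planes do on the way? The angle between the two ring planes of case A moves from about 50° through 6° at the transition state to about 55°. Does anything else move? The group joined through C3-C4 of case A turns as well. Where do the atoms come nearest? Where C3 of case A passes C8, C4···H8 closes to 2.38 Å at the saddle. Now we turn to the energy. Gas-phase electronic energy is meant, counted from the starting form. On the board we write a barrier of 4.4 kcal/mol for case A. Each barrier comes from one starting conformer only. Where does the walk finish? The end of case A lies 1.7 kcal/mol above the start.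

Now we walk round case B. N13 sits in the pyrazole between N16 and C9. From C9 the ring runs to C14, which carries an ethyl group, and then to a carbon whose carbonyl leads through an amide nitrogen to the ring nitrogen of a piperidine. C10 opens a thiophene, and the carbon on the other side of its sulfur carries an alkyne leading to a benzene ring with a trifluoromethyl group. Of the four atoms beside the axis of case B, N16 is bare, C9 bears an aryl ring, C19 bears a hydrogen and C17 bears a chlorine. In the flat form of case B C9 lines up with C19, and N16 with C17. What do we read for the turn? The twist about N13-C12 of case B is about 75° at the start, 1° in the transition structure and about 75° at the end. At the transition state the torsion angle C9-N13-C12-C17 of case B comes to 178°. Does the thiophene stay put? C9-C10 of case B turns as well on the way. Which contacts do we mark? On the edge where C9 of case B faces C19, the closest contact at the saddle point is C10···H19 at 2.21 Å. On the edge where N16 of case B faces C17, the closest contact at the saddle point is N16···Cl18 at 2.82 Å. And the angle at N13? At the saddle point the angle C9-N13-C12 of case B comes to 131°; it is 128° at the start and 127° at the end. What does the axis bond do? N13-C12 of case B goes from 1.42 Å at the start to 1.43 Å in the transition structure and to 1.42 Å at the end. Beside the first energy we write a climb of 9.8 kcal/mol to the saddle point for case B. End minus start of case B comes to 0.5 kcal/mol, and the two count as level.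

Which of the climbs is the lower one? Case A passes over a barrier 5.4 kcal/mol lower than that of case B. We look back at the drawings, where the azole, the neighbouring ring and the far groups all change from case A to case B. These are different molecules, so a gap in barrier need not come from the axis alone. We add a note on where the numbers come from. The potential was fitted to ωB97M-V/def2-TZVPD. A last note goes under the drawings. Each molecule has a single located transition state here, and more may exist.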